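`CC[C:6](=[CH2:1])[CH:8]=[O:4].C1[CH:9]=[CH:7]1>>CC[C:6]1=[CH:8][O:4][C@H:7]2C[C@H:9]2[CH2:1]1`

`F[C:6](=[CH2:1])[CH:8]=[O:4].C1[CH:9]=[CH:7]1>>F[C:6]1=[CH:8][O:4][C@H:7]2C[C@H:9]2[CH2:1]1`

One class holds both reactions shown: taken from left to right as drawn, either one is a hetero-Diels-Alder reaction of a heterodiene with an alkene.

The same small ring stands on the left-hand side of the ethyl member and of the fluoro member: cyclopropene, with its double bond C9-C7. Beside it stands an aldehyde whose carbon C8 carries O4 and is joined to C6, and C6 bears the methylene end C1. The right-hand side of each reaction holds one bicyclic product, a six-membered ring of C1, C6, C8, O4, C7 and C9, fused to the three-membered ring at C7 and C9. Two bonds are new there: C1-C9 forms and O4-C7 forms. C1-C6, C8-O4 and C9-C7 each drop to a single bond, and C6-C8 rises to a double bond. The one group changed is the one on C6: an ethyl group in the ethyl member, a fluorine atom in the fluoro member. On both sides it sits on C6, one of the atoms whose bonds change.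

What is compared throughout is the electronic reaction energy at B3LYP-D3(BJ)/def2-SVP; which member has the lower, that is the more negative, reaction energy is said only for differences above 1.0 kcal/mol; a reaction energy is, for both members, the difference between the separate, relaxed molecules of the two sides, left-hand side subtracted from right-hand side; the same structures, those optimised in the gas phase, are used in both media. The reaction energies in the gas phase are -54.7 kcal/mol (the ethyl member) and -55.6 kcal/mol (the fluoro member), 0.9 kcal/mol from each other: no lower member is named. For the reaction energy in a conductor-like polarizable continuum model of acetonitrile the calculation returns -52.0 kcal/mol for the ethyl member and -54.0 kcal/mol for the fluoro member, so that the fluoro member lies 2.0 kcal/mol lower. On paper, the fluoro member's reaction forwards and the ethyl member's backwards add up to an exchange, whose energy is the fluoro member's reaction energy less the ethyl member's. Putting the conductor-like model of acetonitrile in place of the gas phase shifts the ethyl member's reaction energy by +2.7 kcal/mol and the fluoro member's by +1.6 kcal/mol: the difference goes from -0.9 kcal/mol to -2.0 kcal/mol, a change of 1.1 kcal/mol. For this class the count runs over 112 pairs, which draw on 141 reactions: by size, reaction energies shift by 2.4 kcal/mol in the median and differences change by 0.6 kcal/mol; eight in ten differences change by no more than 1.3 kcal/mol; of 76 pairs with a lower member in the gas phase, that member is still the lower in the conductor-like model of acetonitrile in 73, the other one in none, and the call is too close in 3; the pairs counted for the class include this pair. On a further pair from this class, take the difference as it stands in the gas phase and use that value in the conductor-like model of acetonitrile: eight pairs out of ten stay within 1.3 kcal/mol; the lower member stays the lower in 73 of 76 pairs that can be ranked; for a single reaction energy the median shift is 2.4 kcal/mol: at least twice a difference's 0.6 kcal/mol; what is measured is the change of medium, not the error of the continuum model. Carried over unchanged, this pair's difference would be off by 1.1 kcal/mol, within the 1.3 kcal/mol allowed; no ranking can be given in the gas phase; in the conductor-like model of acetonitrile the fluoro member is the lower.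

How often such an estimate holds was counted on some computed cases of the class; for further cases it may hold less often.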